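How does the aryl ring get from oxygen to nitrogen in this molecule, and how high is the barrier on the way?

Let us begin with the drawing itself: `C/[N:6]=[C:8](\C)[O:7][c:5]1cccc(C(F)F)c1>>C[N:6]([C:8](C)=[O:7])[c:5]1cccc(C(F)F)c1`. On the left, N6 carries a methyl group and is double-bonded to C8. C8 carries a second methyl group and is single-bonded to O7. O7 is joined in turn to C5, a ring carbon, and the ring has a difluoromethyl group meta to C5. On the right, C5 is bonded to N6, which keeps its methyl group and its link to C8, while O7 is bonded to C8 alone. At the ring carbon, then, C5-N6 forms and C5-O7 breaks. In the same step, O7-C8 rises to a double bond and C8-N6 drops to a single bond.

The step drawn here, read from left to right, is a Chapman rearrangement.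

Before any number, here is what a forecaster expected from the structures alone. The forecaster pictured N6 attacking C5 as O7 departed from that same carbon. It reasoned that N6 would have to build up bonding to C5 before O7 could leave, and it expected C5-N6 to change before C5-O7. It expected both bonds to change in one passage over a single transition state, with no intermediate. That transition state should lie around the middle of the path, with the new bond substantially formed and the old one stretched. The forecaster thought the difluoromethyl group would help only modestly. The forecaster judged the barrier from the arrangement that holds N6, C8, O7 and C5 close.

Now let us follow the path from the reactant end. The level is B3LYP-D3(BJ)/def2-SVP in the gas phase and the energies are given in electronic energy, unless something else is named; a barrier is counted from the minimum at the reactant end of the path. Charges are IAO charges and bond orders are Wiberg bond orders in the IAO basis.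

How many stages does the path have? The blind forecast that the path would run in one stage holds: the path has a single stage.

Where does the transition state lie? The transition state comes at 43% of the stretch of the path in which the bonds change. Look at C5 and its two partners, N6 and O7: 43% into the stretch of the path in which the bonds change, the electronic energy at B3LYP-D3(BJ)/def2-SVP in the gas phase stands at 39.4 kcal/mol above the minimum at the reactant end of the path; C5-N6 is 1.81 Å long (bond order 0.52), C5-O7 is 1.68 Å long (0.59). As for its place on the way, the blind forecast that the transition state would be central holds: the two forming and breaking bonds have made 45% of their change in bond order at the transition state, on average: by that measure (under 40% early, over 60% late) it is central; where it lies on the way, in per cent of the stretch, is another measure.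

How high is the climb? The calculation offers a barrier of 39.5 kcal/mol in electronic energy above the minimum at the reactant end of the path at ωB97M-V/def2-TZVP//B3LYP-D3(BJ)/def2-SVP in the gas phase. Beside it stands a barrier of 39.4 kcal/mol in electronic energy above the minimum at the reactant end of the path at B3LYP-D3(BJ)/def2-SVP in the gas phase. The blind forecast of 37.0 kcal/mol for the barrier in electronic energy above the minimum at the reactant end of the path at B3LYP-D3(BJ)/def2-SVP in the gas phase was 2.4 kcal/mol too low.

And do C5-N6 and C5-O7 change together or one after the other? The blind forecast that C5-N6 would change before C5-O7 along the path stays open: the calculation does not settle it.

Past the transition state, keep watching N6 and O7 at C5: 76% into the stretch of the path in which the bonds change, the electronic energy at B3LYP-D3(BJ)/def2-SVP in the gas phase stands at 14.1 kcal/mol above the minimum at the reactant end of the path; C5-N6 is 1.54 Å long (bond order 0.90), C5-O7 is 2.07 Å long (0.12).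

At 76% of that stretch the path is not yet at its end: the energy there lies 33.4 kcal/mol above the minimum at the product end of the path. The calculation ends on a reaction energy of -19.3 kcal/mol in electronic energy between the minima at the two ends of the path at B3LYP-D3(BJ)/def2-SVP in the gas phase.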